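Two bonds have to be made in `c1ccc(-[c:1]2[cH:5][cH:8]o[cH:7]2)cc1.FC[CH:4]=[O:3]>>FC[C@@H:4]1[C@@H:7]2O[C@@H:8]([CH:5]=[C:1]2c2ccccc2)[O:3]1`: C7-C4 and C8-O3. C4 is the aldehyde carbon, carrying the fluoromethyl group, and O3 is its oxygen. C7 and C8 are the two carbons next to the oxygen of the five-membered ring, and C1 carries the phenyl group. The bonding around them has to change as well: C4-O3 drops to a single bond, C7-C1 drops to a single bond, C5-C8 drops to a single bond, and C1-C5 rises to a double bond. The transition state is exo, and its reacting atoms form a ring of six atoms. As drawn, from left to right, this step is a hetero-Diels-Alder reaction of a diene with a heterodienophile.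

Before trusting any statement about the barrier of this step, a sceptic has to ask what the phrase refers to. Counted from which starting point? At which level? How far does the number move when either one is changed? To fix the terms: unless something else is named, an energy here is an electronic energy at ωB97M-V/def2-TZVP on geometries from B3LYP-D3(BJ)/def2-SVP in the gas phase and a barrier is counted from the separated molecules. On those terms the calculation finds an 18.1 kcal/mol barrier in electronic energy above the separated molecules at ωB97M-V/def2-TZVP//B3LYP-D3(BJ)/def2-SVP in the gas phase.

What does the other starting point give? It comes out as a 23.8 kcal/mol barrier in electronic energy above the complex of the two partners at ωB97M-V/def2-TZVP//B3LYP-D3(BJ)/def2-SVP in the gas phase. And how far apart do the two zeros lie at the level that made the geometries? Counted from the complex of the two partners the barrier in electronic energy at B3LYP-D3(BJ)/def2-SVP in the gas phase is 8.6 kcal/mol higher than counted from the separated molecules. Keep basis-set superposition in mind: with a double-zeta basis, partners that sit close use each other's basis functions, so the complex and the saddle point both come out a few kcal/mol too low relative to the separated molecules.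

Now the second question: what happens when the geometries stay fixed and the method for the energy changes? On the geometries optimised at B3LYP-D3(BJ)/def2-SVP, the saddle point's and those of the minima on both sides, the barrier in electronic energy above the separated molecules in the gas phase comes to 15.1 kcal/mol at B3LYP-D3(BJ)/def2-SVP, 15.1 kcal/mol at M06-2X/6-31G(d), 14.6 kcal/mol at PBE0-D3(BJ)/def2-TZVP, 17.1 kcal/mol at ωB97X-D/def2-SVP and 18.1 kcal/mol at ωB97M-V/def2-TZVP. Each method then has to be set against the one that made the geometries. Set against B3LYP-D3(BJ)/def2-SVP, M06-2X/6-31G(d)//B3LYP-D3(BJ)/def2-SVP moves the barrier, counted from the separated molecules, by 0.0 kcal/mol: the two values count as about the same; both barriers are in electronic energy in the gas phase. Next comes the second comparison. Set against B3LYP-D3(BJ)/def2-SVP, PBE0-D3(BJ)/def2-TZVP//B3LYP-D3(BJ)/def2-SVP moves the barrier, counted from the separated molecules, by 0.5 kcal/mol: the two values count as about the same; both barriers are in electronic energy in the gas phase. The third comparison closes the set. Set against B3LYP-D3(BJ)/def2-SVP, ωB97X-D/def2-SVP//B3LYP-D3(BJ)/def2-SVP raises the barrier, counted from the separated molecules, by 2.0 kcal/mol; both barriers are in electronic energy in the gas phase.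

Where does the step lead? The path closes with a reaction energy that comes to 7.5 kcal/mol in electronic energy between the minima at the two ends of the path at B3LYP-D3(BJ)/def2-SVP in the gas phase. The same path closes with a reaction energy that comes to 1.5 kcal/mol in electronic energy between the minima at the two ends of the path at ωB97M-V/def2-TZVP//B3LYP-D3(BJ)/def2-SVP in the gas phase.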